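How high is the barrier for turning the two aromatic rings of this molecule about the bond that joins them? Begin with the drawing.

`COC(=O)c1cc[c:5]([O:9]c2ccc(S(=O)(=O)Nc3ncns3)cc2C#N)[c:1](-[c:4]2[cH:7]cn[n:10]2[CH3:6])[cH:2]1`

Start at the benzene ring that holds C1, C2 and C5. A methyl ester sits on the carbon next to C2, and from C5 an ether oxygen, O9, leads to a second benzene ring. That second ring has a nitrile beside the oxygen and, across the ring from the oxygen, a sulfonamide whose nitrogen holds a thiadiazole ring. None of that far end takes part in the motion we follow here. Both energies and geometries were produced by the neural network potential OrbMol v2.

The moving part is the single bond C1-C4, which ties the first benzene ring to a pyrazole ring. The step is a biaryl-type turn through the plane.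

Now read the neighbours of that bond. Around C1-C4, C2 bears a hydrogen, C5 bears an ether oxygen, C7 bears a hydrogen and N10 bears a methyl group. Keep the labels at hand: H2 sits on C2, H7 sits on C7, and H6 is one of the hydrogens of the methyl group on N10.

The drawing leaves several things open. Which atoms meet as the rings turn? Going through the plane brings C5 past C7 and C2 past N10. How near do they come? Where C5 passes C7, the nearest approach is O9···H7 at 2.22 Å. Where C2 passes N10, H2···H6 closes to 2.04 Å at the top of the barrier. How far do the rings stand from a common plane at each point? The twist of one ring against the other is about 50° in the starting form, 2° at the top of the barrier and about 55° in the final form. At the top of the barrier the torsion angle C5-C1-C4-N10 comes to 180°. Does the frame around the turning bond give way? The angle C5-C1-C4 reads 122° at the top of the barrier, against 121° in the starting form and 121° in the final form. C1-C4 is 1.47 Å in the starting form, 1.48 Å at the top of the barrier and 1.47 Å in the final form. The potential aims to copy ωB97M-V/def2-TZVPD.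

With the shape in hand, return to the opening question. Counting starts at the starting form, in gas-phase electronic energy, where nothing else is named. Turning the rings through the plane takes a climb of 5.7 kcal/mol in electronic energy to the saddle point. The barrier comes from one starting conformer. The thermal correction gives 6.8 kcal/mol as the free energy of activation at 298 K (Grimme's treatment of low modes).

What about the end of the step? The end lies 1.4 kcal/mol above the start in electronic energy. The same profile also holds a return barrier of 4.3 kcal/mol in electronic energy. The free energy of the step at 298 K comes to 0.9 kcal/mol. One limit on this walk remains. The passage with C5 facing N10 was not computed.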